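Read from the structures, the reacting atoms carry a methoxycarbonyl group, two methyl groups and a thiophene ring: `COC(=O)[N-:6]/[N+:3](C)=[N:8]/C.c1csc([C:9]#[CH:2])c1>>COC(=O)[N:6]1[N:3](C)[N:8](C)[C:9](c2cccs2)=[CH:2]1`. The step drawn here, read from left to right, is a 1,3-dipolar cycloaddition of an azimine to an alkyne. The azimine `COC(=O)[N-:6]/[N+:3](C)=[N:8]/C` is an open chain of three nitrogens, N6, N3 and N8. N6, at one end of the chain, bears the methoxycarbonyl group through its carbonyl carbon and carries the formal negative charge. N3, in the middle, bears a methyl group and the formal positive charge, and a double bond joins it to N8. N8, at the other end, bears the second methyl group. The alkyne `c1csc([C:9]#[CH:2])c1` has its triple bond between C9 and C2. C9 is attached to the thiophene ring at the ring carbon next to sulfur, and C2 is the terminal carbon, with one hydrogen. The two ends of the nitrogen chain are the atoms that meet the alkyne: the methyl-bearing N8 meets C9, which carries the thiophene ring, and N6, with its methoxycarbonyl group, meets C2. Two bonds form, N8-C9 and N6-C2. N8-N3 drops to a single bond, and C9-C2 drops to a double bond. The thiophene ring stays on C9 and the hydrogen stays on C2. The product `COC(=O)[N:6]1[N:3](C)[N:8](C)[C:9](c2cccs2)=[CH:2]1` holds a new five-membered ring of N6, N3, N8, C9 and C2, and all three nitrogens in it now bear three single bonds and no formal charge. Both barriers are electronic energies in the gas phase, counted from the separated molecules, on geometries from B3LYP-D3(BJ)/def2-SVP. At B3LYP-D3(BJ)/def2-SVP this step's barrier is 4.3 kcal/mol, at ωB97M-V/def2-TZVP 10.4 kcal/mol: a move by +6.1 kcal/mol. The class's own record, 255 steps computed alike: a median move of +6.0 kcal/mol, eight of ten from +3.8 kcal/mol to +7.3 kcal/mol: this step lies inside that span. In eight of ten or more of these steps the class's median, added to the barrier at B3LYP-D3(BJ)/def2-SVP, gave the barrier at ωB97M-V/def2-TZVP to within 2.2 kcal/mol: on a next step of the class computed alike allow for that much. For this step the sum is 10.3 kcal/mol and the barrier at ωB97M-V/def2-TZVP 10.4 kcal/mol: 0.1 kcal/mol apart, within the allowance.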